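Anyone who makes molecules for a living starts by looking at what hangs on the atoms that have to react. The reaction as drawn is `CC(=O)[C:7]#[N+:9][O-:5].c1coc([CH:4]=[S:3])n1>>CC(=O)[C:7]1=[N:9][O:5][C@H:4](c2ncco2)[S:3]1`. In the left partner, C7 carries an acetyl group and is drawn with a triple bond to N9. N9 bears the formal plus charge and is joined to O5, which bears the formal minus charge. In the right partner, C4 carries one hydrogen and a five-membered ring with one oxygen and one nitrogen in it, joined through the ring carbon between those two atoms. C4 is drawn with a double bond to S3, and S3 has nothing else on it.

In the drawn product, S3 is bonded to C7 and O5 is bonded to C4, so C7-S3 and O5-C4 are the two new bonds. S3-C4 drops to a single bond, and C7-N9 is drawn as a double bond on the right. The new ring as drawn has five atoms: C7, N9, O5, C4 and S3. The acetyl group stays on C7, and C4 keeps its hydrogen and its ring.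

As drawn, from left to right, this step is a 1,3-dipolar cycloaddition of a nitrile oxide to a thiocarbonyl group.

The drawing says which atoms end up bonded to which. It leaves open how high the climb is, where the top lies, and how the two new bonds share out the work. A word on the bookkeeping: energies are given in electronic energy at B3LYP-D3(BJ)/def2-SVP in the gas phase and a barrier is counted from the complex of the two partners, unless something else is named. Likewise, by bond order is meant the Wiberg bond order in the IAO basis, by charge the IAO charge.

The atom pairs to watch are C7 with S3 and O5 with C4: at 3% of the stretch of the path in which the bonds change, the electronic energy at B3LYP-D3(BJ)/def2-SVP in the gas phase is 3.9 kcal/mol above the complex of the two partners, with C7-S3 at 2.76 Å (bond order 0.08), O5-C4 at 2.78 Å (0.05).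

How high is the climb? The calculation finds a barrier that comes to 7.7 kcal/mol in electronic energy above the complex of the two partners at B3LYP-D3(BJ)/def2-SVP in the gas phase. Next to it stands a barrier that comes to 9.7 kcal/mol in electronic energy above the complex of the two partners at ωB97M-V/def2-TZVP//B3LYP-D3(BJ)/def2-SVP in the gas phase.

Where does the top of that climb lie? The transition state lies at 34% of the stretch of the path in which the bonds change. How far have the two new bonds come there? The two forming bonds have made 25% of their change in bond order at the transition state, on average: by that measure (under 40% early, over 60% late) it is early; where it lies on the way, in per cent of the stretch, is another measure. Which of C7-S3 and O5-C4 has come further at that point? At the transition state, C7-S3 is further along than O5-C4.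

Do the two bonds change together or one after the other? Along the path O5-C4 lags behind C7-S3. For each new bond on its own, C7-S3 reaches half of its change at 45% of the stretch of the path in which the bonds change, and O5-C4 reaches half of its change at 73% of that stretch. Along the path the bonds change in one stage.

Now C7 with S3 and O5 with C4 once more: at 76% of the stretch of the path in which the bonds change, the electronic energy at B3LYP-D3(BJ)/def2-SVP in the gas phase is 3.8 kcal/mol below the complex of the two partners, with C7-S3 at 1.87 Å (bond order 0.88), O5-C4 at 2.00 Å (0.50).

The point at 76% of that stretch is not the path's end: its energy stands 18.7 kcal/mol above the minimum at the product end of the path. The step as a whole comes out with a -22.5 kcal/mol reaction energy in electronic energy between the minima at the two ends of the path at B3LYP-D3(BJ)/def2-SVP in the gas phase. For steps of this kind the more reliable ωB97M-V/def2-TZVP puts the reaction energy about 10 kcal/mol lower than B3LYP-D3(BJ)/def2-SVP does, which would make it about -32 kcal/mol for this step.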